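As drawn, the ylide `CC/[CH:4]=[N+:1](\C)[CH2-:2]` has a positive nitrogen N1 that bears a methyl group and stands between two carbons: C2, a methylene end with the formal negative charge, and C4, joined to N1 by a double bond and carrying an ethyl group. The second ylide, `C=C/[CH:4]=[N+:1](\C)[CH2-:2]`, differs in the group on C4 alone, a vinyl group. Both meet the alkyne `C[C:8]#[C:5]CO`, where C8 carries a methyl group and C5 a hydroxymethyl group.

The step for the ethyl member is `CC/[CH:4]=[N+:1](\C)[CH2-:2].C[C:8]#[C:5]CO>>CC[C@H:4]1[N:1](C)[CH2:2][C:5](CO)=[C:8]1C`, and that for the vinyl member is `C=C/[CH:4]=[N+:1](\C)[CH2-:2].C[C:8]#[C:5]CO>>C=C[C@H:4]1[N:1](C)[CH2:2][C:5](CO)=[C:8]1C`. C4-C8 and C2-C5 form in the same step, so a ring of five atoms closes with N1 in it. C4-N1 drops to a single bond, and C5-C8 drops from a triple to a double bond. The one change thus sits on an atom that gains a bond, C4 itself.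

From the structures alone, what should the swap do? The forecaster reasoned that an ethyl group would leave the charge sitting on C2 and C4 and ready to engage the alkyne. It reasoned that a vinyl group would spread the charge of C4 onto its terminal carbon and stabilise the starting ylide. The forecaster argued that this conjugation would be largely lost at the transition state. The vinyl ylide would then have further to climb to the same kind of transition state. The forecaster expected the ethyl member to have the lower barrier, and it guessed a figure for the gap.

Here the level is ωB97M-V/def2-TZVP//B3LYP-D3(BJ)/def2-SVP in the gas phase, energies are told in electronic energy and a barrier is measured from the separated molecules, save where something else is named. The blind forecast that the ethyl member would have the lower barrier holds: the barrier in electronic energy above the separated molecules at ωB97M-V/def2-TZVP//B3LYP-D3(BJ)/def2-SVP in the gas phase for the vinyl member, 0.4 kcal/mol, is higher than that for the ethyl member, -2.2 kcal/mol. On the size of the gap, the blind forecast of 2.5 kcal/mol for the gap by which the ethyl member would lie below the other, both barriers taken in electronic energy above the separated molecules at ωB97M-V/def2-TZVP//B3LYP-D3(BJ)/def2-SVP in the gas phase, came out 0.1 kcal/mol too small, which counts as a hit. Going from the vinyl member to the ethyl member, the barrier in electronic energy above the separated molecules at ωB97M-V/def2-TZVP//B3LYP-D3(BJ)/def2-SVP in the gas phase of the ethyl member lies 2.6 kcal/mol below that of the vinyl member. For comparison, the barrier in electronic energy above the separated molecules at B3LYP-D3(BJ)/def2-SVP in the gas phase for the vinyl member, -1.8 kcal/mol, is higher than that for the ethyl member, -4.2 kcal/mol.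

How do the two transition states compare? Bond orders are Wiberg bond orders in the IAO basis and charges are IAO charges, at B3LYP-D3(BJ)/def2-SVP. The transition state is early in both members. The bond to look at next is C4-C8, the one that ends on the carbon carrying the changed group. The two members are about the same in the C4-C8 distance, the charge on C8 and the charge on C5, all at the transition state.

That leaves C2-C5, the bond on the other side of N1. C2-C5 at the transition state of the vinyl member, 2.35 Å, is shorter than that bond at the transition state of the ethyl member, 2.54 Å. Inside each member the two forming bonds can be set side by side. C4-C8 at the transition state of the vinyl member, 2.58 Å, is longer than C2-C5, 2.35 Å. C2-C5 at the transition state of the ethyl member, 2.54 Å, is shorter than C4-C8, 2.60 Å, and C2-C5 and C4-C8 are about equally far along at the transition state of the ethyl member.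

At the product end of the step, the reaction energy in electronic energy between the separate, relaxed molecules of the two sides at ωB97M-V/def2-TZVP//B3LYP-D3(BJ)/def2-SVP in the gas phase for the ethyl member, -92.5 kcal/mol, is lower than that for the vinyl member, -83.4 kcal/mol.

What charge sits on the two ylide carbons at the transition state? The charge on C4 at the transition state of the ethyl member, -0.15 e, is more negative than that at the transition state of the vinyl member, -0.12 e, and the charge on C2 at the transition state of the ethyl member, -0.33 e, is more negative than that at the transition state of the vinyl member, -0.27 e.

Does the charge on C2 at the transition state go along with the barrier here?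

In this pair the lower barrier in electronic energy above the separated molecules at ωB97M-V/def2-TZVP//B3LYP-D3(BJ)/def2-SVP in the gas phase goes with the more negative charge on C2 at the transition state.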